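Student: How far does the barrier of this step differ from level to level when the structures stay the same?

Tutor: Let us read the groups off the drawing first: `CC(=O)/[CH:2]=[N+:6](\C)[CH2-:8].CN(C)[CH:1]=[CH2:7]>>CC(=O)[C@H:2]1[N:6](C)[CH2:8][C@H:1](N(C)C)[CH2:7]1`. On the left, C2 carries an acetyl group and is bonded to N6. N6 carries a methyl group and a formal positive charge, and it is also bonded to C8, a methylene end with a formal negative charge. In the partner, C1 carries the dimethylamino group, and C7 is a plain methylene end.

The step drawn here, read from left to right, is a 1,3-dipolar cycloaddition of an azomethine ylide to an alkene. Two bonds form, C2-C7 and C8-C1, and C7-C1 and C2-N6 each drop to a single bond. The product holds a five-membered ring of C2, N6, C8, C1 and C7.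

The saddle point and the minima on both sides were optimised at B3LYP-D3(BJ)/def2-SVP in the gas phase, and the saddle point has the exo shape, with the acetyl carbonyl group s-cis to the reacting C2-N6 double bond. Every other level is a single point on those structures. So there are three things to ask. How high is the barrier at each level? What is the reaction energy at each? And how far does each single point lie from the geometry's own level?

Now for the barriers. Unless something else is named, barriers are counted from the separated molecules and given in electronic energy, in the gas phase, at B3LYP-D3(BJ)/def2-SVP. The starting figure is a 7.3 kcal/mol barrier in electronic energy above the separated molecules at B3LYP-D3(BJ)/def2-SVP in the gas phase. The first single point gives an 11.1 kcal/mol barrier in electronic energy above the separated molecules at B3LYP-D3(BJ)/def2-TZVP//B3LYP-D3(BJ)/def2-SVP in the gas phase. The second brings a 10.3 kcal/mol barrier in electronic energy above the separated molecules at ωB97X-D/6-311+G(d,p)//B3LYP-D3(BJ)/def2-SVP in the gas phase. The third brings an 11.9 kcal/mol barrier in electronic energy above the separated molecules at ωB97X-D/def2-TZVP//B3LYP-D3(BJ)/def2-SVP in the gas phase.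

Next, look at the whole step, from the separate molecules to the product. The geometry's own level has a -45.8 kcal/mol reaction energy in electronic energy between the separate, relaxed molecules of the two sides at B3LYP-D3(BJ)/def2-SVP in the gas phase. The first single point has a -39.3 kcal/mol reaction energy in electronic energy between the separate, relaxed molecules of the two sides at B3LYP-D3(BJ)/def2-TZVP//B3LYP-D3(BJ)/def2-SVP in the gas phase. The second has a -54.3 kcal/mol reaction energy in electronic energy between the separate, relaxed molecules of the two sides at ωB97X-D/6-311+G(d,p)//B3LYP-D3(BJ)/def2-SVP in the gas phase, and the third has a -51.9 kcal/mol reaction energy in electronic energy between the separate, relaxed molecules of the two sides at ωB97X-D/def2-TZVP//B3LYP-D3(BJ)/def2-SVP in the gas phase.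

Finally, return to the barriers and take the differences, level by level, in the same order. For the first single point, with B3LYP-D3(BJ)/def2-SVP as the reference, B3LYP-D3(BJ)/def2-TZVP//B3LYP-D3(BJ)/def2-SVP gives a barrier, counted from the separated molecules, that is 3.8 kcal/mol higher, in electronic energy in the gas phase. For the second, with B3LYP-D3(BJ)/def2-SVP as the reference, ωB97X-D/6-311+G(d,p)//B3LYP-D3(BJ)/def2-SVP gives a barrier, counted from the separated molecules, that is 3.0 kcal/mol higher, in electronic energy in the gas phase. And for the third, with B3LYP-D3(BJ)/def2-SVP as the reference, ωB97X-D/def2-TZVP//B3LYP-D3(BJ)/def2-SVP gives a barrier, counted from the separated molecules, that is 4.6 kcal/mol higher, in electronic energy in the gas phase.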